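What do the two reactants look like as drawn? The hydrogen member is `C[N:6](C)/[C:2](O)=[N:4]\[CH3:9]` and the methyl member is `C[N:6](C)/[C:2](O)=[N:4]\[CH2:9]C`. In both, C2 carries a hydroxyl group, a double bond to N4 and a single bond to N6. N6 bears two methyl groups, and N4 bears C9.

Which bonds must change? The hydrogen member reacts as `C[N:6](C)/[C:2](O)=[N:4]\[CH3:9]>>C[N:6](C)[CH3:9].O[C:2]#[N:4]`. C9-N6 forms, C9-N4 breaks and N6-C2 breaks. The products are a tertiary amine and `[N:4]#[C:2]O`. At the transition state the reacting atoms form a ring of four atoms: C9, N4, C2 and N6.

Where does the one change sit? It sits on C9 itself, the atom that gives up one nitrogen and takes on the other. In the hydrogen member C9 is a methyl carbon. In the methyl member one of its hydrogens is replaced by a methyl group, and the amine product is `CCN(C)C` in place of `CN(C)C`.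

What would one expect from the structures alone? The forecaster pictured the migrating carbon as weakly bound to both nitrogens at the saddle point, and it reasoned that this carbon should carry a share of positive charge. The forecaster thought that an extra methyl group would take up room in the four-membered arrangement, which should add something to the barrier. It reasoned that the same group should stabilise a positively charged carbon. The forecaster assumed that reactant and products would hardly feel the extra group. The forecaster judged that the electronic help should outweigh the cost in space, so that the methyl member would have the slightly lower barrier.

A word on the energies: unless something else is named, an energy here is an electronic energy at B3LYP-D3/TZVP in the gas phase, and a barrier is counted from the reactant as the data set optimised it on its own. The energies are the RGD1 data set's own, at B3LYP-D3/TZVP; the set assigned each saddle point to its reaction with a trained classifier and reports no path followed from any of them at a DFT level; bond orders and charges are ours, at B3LYP-D3(BJ)/def2-SVP on the data set's geometries.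

On which member has which barrier: the blind forecast that the methyl member would have the lower barrier holds: the barrier in electronic energy at B3LYP-D3/TZVP in the gas phase (above the reactant as the data set optimised it on its own) for the hydrogen member, 84.2 kcal/mol, is higher than that for the methyl member, 82.2 kcal/mol. The calculation finds that the barrier in electronic energy at B3LYP-D3/TZVP in the gas phase (above the reactant as the data set optimised it on its own) of the methyl member lies 2.0 kcal/mol below that of the hydrogen member. The blind forecast of 1.5 kcal/mol for the gap by which the methyl member would lie below the other, both barriers taken in electronic energy at B3LYP-D3/TZVP in the gas phase (above the reactant as the data set optimised it on its own), came out 0.5 kcal/mol too small, which counts as a hit.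

How far have the bonds come at each saddle point? For what follows, the bond orders are of Wiberg's kind, in the IAO basis, at B3LYP-D3(BJ)/def2-SVP on the data set's geometries. The group stands on C9. The bonds to ask about next are the two at C9. At the transition state of the hydrogen member, C9-N4 is further along than C9-N6, and at the transition state of the hydrogen member, N6-C2 is less advanced than C9-N4. Turning to the second reaction, at the transition state of the methyl member, C9-N4 is further along than C9-N6, and at the transition state of the methyl member, C9-N4 is further along than N6-C2.

How do the two saddle points compare? By the computed bond orders, the two members are about the same in the mean share of their change in bond order that the three forming and breaking bonds have made, the share of its change in bond order that C9-N6 has made, the share of its change in bond order that C9-N4 has made, the share of its change in bond order that N6-C2 has made and the synchronicity, all at the transition state. On their position, the transition state is early in both members.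

What does the step come to on the product side? For the separated amine and `N#CO`, the reaction energy in electronic energy at B3LYP-D3/TZVP in the gas phase (between the molecules of the two sides, each as the data set optimised it on its own) for the methyl member, 28.0 kcal/mol, is higher than that for the hydrogen member, 26.7 kcal/mol.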